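How high is the barrier of this step, and what number does each level of theory give on the same structures?

Let us begin with the drawing, `CCO[c:7]1nc[cH:1][n:6][n:9]1.c1coc([C:2]#[CH:8])c1>>CCO[c:7]1nc[cH:1][cH:8][c:2]1-c1ccco1.[N:6]#[N:9]`. An ethoxy group sits on C7, which is bonded to N9 in the six-membered ring, and C1, bonded to N6, carries a hydrogen. On the alkyne, C2 carries the furan ring and C8 carries a hydrogen. Now read off the changes. C7-C2 forms, so the ethoxy-bearing carbon meets the furan-bearing carbon, and C1-C8 forms at the other end. C7-N9 breaks and N6-C1 breaks, and N6 and N9 leave as dinitrogen. C2 and C8 end up in the six-membered ring of the product.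

The saddle point and the minima on both sides were optimised at B3LYP-D3(BJ)/def2-SVP in the gas phase. Every other level here is a single point on those geometries.

As drawn, from left to right, this step is a Diels-Alder reaction of a triazine or pyridazine with an alkyne in which dinitrogen leaves in the same kinetic step.

From the saddle point the path followed at this level leads down to the aromatic ring and dinitrogen and passes the bicyclic adduct's geometry without stopping at a minimum.

That leaves two open questions. How high is the barrier at the geometry's own level? And what does each other level give for this saddle point and for the reaction energy?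

Energies are given in electronic energy at B3LYP-D3(BJ)/def2-SVP in the gas phase and a barrier is counted from the separated molecules, unless something else is named. For the saddle point, the calculation gives a barrier of 18.9 kcal/mol in electronic energy above the separated molecules at B3LYP-D3(BJ)/def2-SVP in the gas phase. For the step as a whole, it has a -101.0 kcal/mol reaction energy in electronic energy between the separate, relaxed molecules of the two sides at B3LYP-D3(BJ)/def2-SVP in the gas phase.

Now we keep the geometries and take one functional after another, and within each functional one basis set after another.

The opening single point carries a barrier of 22.3 kcal/mol in electronic energy above the separated molecules at M06-2X/6-31G(d)//B3LYP-D3(BJ)/def2-SVP in the gas phase. Beside it stands a -103.2 kcal/mol reaction energy in electronic energy between the separate, relaxed molecules of the two sides at M06-2X/6-31G(d)//B3LYP-D3(BJ)/def2-SVP in the gas phase. Going from B3LYP-D3(BJ)/def2-SVP to M06-2X/6-31G(d)//B3LYP-D3(BJ)/def2-SVP, in electronic energy in the gas phase, raises the barrier, counted from the separated molecules, by 3.4 kcal/mol.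

What does the next basis set give with that functional? This single point brings a barrier of 24.1 kcal/mol in electronic energy above the separated molecules at M06-2X/6-311+G(d,p)//B3LYP-D3(BJ)/def2-SVP in the gas phase. For the two sides it brings a -103.0 kcal/mol reaction energy in electronic energy between the separate, relaxed molecules of the two sides at M06-2X/6-311+G(d,p)//B3LYP-D3(BJ)/def2-SVP in the gas phase. Going from B3LYP-D3(BJ)/def2-SVP to M06-2X/6-311+G(d,p)//B3LYP-D3(BJ)/def2-SVP, in electronic energy in the gas phase, raises the barrier, counted from the separated molecules, by 5.2 kcal/mol.

And the third basis set? Here we find a barrier of 26.4 kcal/mol in electronic energy above the separated molecules at M06-2X/def2-TZVP//B3LYP-D3(BJ)/def2-SVP in the gas phase. With it comes a -102.0 kcal/mol reaction energy in electronic energy between the separate, relaxed molecules of the two sides at M06-2X/def2-TZVP//B3LYP-D3(BJ)/def2-SVP in the gas phase. Going from B3LYP-D3(BJ)/def2-SVP to M06-2X/def2-TZVP//B3LYP-D3(BJ)/def2-SVP, in electronic energy in the gas phase, raises the barrier, counted from the separated molecules, by 7.5 kcal/mol.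

What about the second functional, taken with two basis sets? Its opening single point carries a barrier of 23.6 kcal/mol in electronic energy above the separated molecules at ωB97X-D/def2-SVP//B3LYP-D3(BJ)/def2-SVP in the gas phase. Next to that stands a -102.9 kcal/mol reaction energy in electronic energy between the separate, relaxed molecules of the two sides at ωB97X-D/def2-SVP//B3LYP-D3(BJ)/def2-SVP in the gas phase. Going from B3LYP-D3(BJ)/def2-SVP to ωB97X-D/def2-SVP//B3LYP-D3(BJ)/def2-SVP, in electronic energy in the gas phase, raises the barrier, counted from the separated molecules, by 4.7 kcal/mol.

The remaining single point brings a barrier of 27.5 kcal/mol in electronic energy above the separated molecules at ωB97X-D/def2-TZVP//B3LYP-D3(BJ)/def2-SVP in the gas phase. Its figure for the two sides is a -101.4 kcal/mol reaction energy in electronic energy between the separate, relaxed molecules of the two sides at ωB97X-D/def2-TZVP//B3LYP-D3(BJ)/def2-SVP in the gas phase. Going from B3LYP-D3(BJ)/def2-SVP to ωB97X-D/def2-TZVP//B3LYP-D3(BJ)/def2-SVP, in electronic energy in the gas phase, raises the barrier, counted from the separated molecules, by 8.6 kcal/mol.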